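Start with the groups on the ring of `COC(=O)O[C:8]1=[C:3](C(F)(F)F)[CH2:4][S:9](=O)(=O)[CH2:7]1`. C3 carries a trifluoromethyl group and C8 carries the oxygen of a methyl carbonate, and these two atoms share the only carbon-carbon double bond of the ring. Past that oxygen, the carbonate carbon bears a carbonyl oxygen and a methoxy group. C3 is also bonded to the methylene carbon C4, and C8 to the methylene carbon C7. Neither C3 nor C8 bears a hydrogen: the four ring hydrogens sit on C4 and C7, two on each. Both methylene carbons are bonded to S9, which closes a five-membered ring and bears two oxo oxygens, so this is a cyclic sulfone. Written out with labels, the step is `COC(=O)O[C:8]1=[C:3](C(F)(F)F)[CH2:4][S:9](=O)(=O)[CH2:7]1>>COC(=O)O[C:8]([C:3](C(F)(F)F)=[CH2:4])=[CH2:7].O=[S:9]=O`. As drawn, from left to right, this step is a cheletropic loss of sulfur dioxide from a 3-sulfolene to a diene.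

One molecule goes in and two come out. Two bonds break, both at S9: C4-S9 and C7-S9. S9 keeps its two oxygens and stands alone as sulfur dioxide, `O=S=O`. No bond forms between atoms that were not already bonded, and no bond of the carbonate or the trifluoromethyl group changes. Note to self: the new thing in `[CH2:7]=[C:8](OC(=O)OC)[C:3](=[CH2:4])C(F)(F)F` is the open chain of four carbons, C4, C3, C8, C7, with a new pair of double bonds. C4-C3 rises to a double bond, C8-C7 rises to a double bond, and C3-C8 drops to a single bond. C4 and C7 are now methylene ends, with their two hydrogens each and no sulfur, while C3 still bears the trifluoromethyl group and C8 the carbonate oxygen.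

B3LYP-D3(BJ)/def2-SVP, gas phase, for energies, geometries and harmonic frequencies alike; in this class one molecule passes through the saddle point, and both barriers count from the reactant at its lowest located minimum. The energy that vibrations keep at absolute zero, the zero-point energy, differs between starting point and saddle point: that difference is added. This reaction's barrier: 21.4 kcal/mol in electronic energy, 19.3 kcal/mol with zero-point energy; the correction is -2.1 kcal/mol. 488 reactions counted for the class: a median correction of -2.0 kcal/mol, four in five between -2.2 kcal/mol and -1.7 kcal/mol. For a further reaction of the class: its electronic barrier less 2.0 kcal/mol, margin 0.3 kcal/mol: enough in at least four of five counted reactions. For this reaction the median correction gives 19.4 kcal/mol, the computed barrier 19.3 kcal/mol: a gap of 0.1 kcal/mol, inside the margin. With the geometries unchanged, a better level, ωB97M-V/def2-TZVP, gives this step an electronic barrier of 36.3 kcal/mol.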